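Notes to self on the hydroxyl shift in `O=C(O)COC(=O)O`, which ends at `O=C1OCC(O)(O)O1`. Labelled, the step is `O=[C:3](OC[C:1](O)=[O:7])[OH:4]>>O=[C:3]1OC[C:1](O)([OH:4])[O:7]1`.

Start with what sits where. C3 is the carbon of the carbonic acid half-ester: it carries an unlabelled double-bonded oxygen, the hydroxyl oxygen O4 and the ester oxygen that leads on to the methylene group. That methylene is joined to C1, the carbon of the carboxylic acid group, which carries its own hydroxyl and the double-bonded oxygen O7. In the product C1 has two hydroxyl groups, one of them O4, and O7 is a ring oxygen between C1 and C3. The drawn product ring has five atoms. The bond list: C1-O4 forms, C3-O7 forms, C3-O4 breaks, and C1-O7 drops to a single bond. The reacting atoms C1, O7, C3 and O4 make a ring of four atoms at the transition state.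

What would one expect from the structures alone? The forecaster reasoned that an exchange through four centres is costly and that the product carbon gives up the stabilisation of the acid group, so the step should run upward in energy. From that the forecaster inferred that the transition state would be late, with the ring already closed to a large extent. On sequence, the forecaster judged C3 to be the more electrophilic carbon and O7 the best nucleophile at hand, so the attack of O7 on C3 should come first. Only then, the forecaster thought, would the hydroxyl be weakened enough to move over to C1. The forecaster pictured one transition state but two stages, ring closure and then hydroxyl migration. For the barrier the forecaster expected the cost of the four-centre arrangement and of the lost conjugation to set the size.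

Conventions before any number. For energies, what follows is electronic energy at B3LYP-D3(BJ)/def2-SVP in the gas phase wherever nothing else is named, with each barrier counted from the minimum at the reactant end of the path. For the bonding, charges are IAO charges and bond orders are Wiberg bond orders in the IAO basis.

Now walk the path. The place to look is the top, where all three changing bonds of the four-atom ring are in play: 50% into the stretch of the path in which the bonds change, the electronic energy at B3LYP-D3(BJ)/def2-SVP in the gas phase stands at 63.8 kcal/mol above the minimum at the reactant end of the path; C1-O4 is 1.73 Å long (bond order 0.51), C3-O7 is 1.88 Å long (0.37), C3-O4 is 1.85 Å long (0.40). That top is where the transition state sits. On its position, the blind forecast that the transition state would be late does not hold: judged by how far the bond changes have come, the transition state is central.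

Next question: what do the same three bonds look like at the product end of the stretch, once O4 belongs to C1? In the calculation, 100% into the stretch of the path in which the bonds change, the electronic energy at B3LYP-D3(BJ)/def2-SVP in the gas phase stands at 28.4 kcal/mol above the minimum at the reactant end of the path; C1-O4 is 1.41 Å long (bond order 0.95), C3-O7 is 1.42 Å long (0.91), C3-O4 is 2.32 Å long (0.03).

Do the bonds go one after the other? The one pair that the calculation does settle is the pair at C3: along the path C3-O4 changes before C3-O7. The forecast that O7 would attack C3 before the hydroxyl was weakened therefore does not hold. For the two new bonds, the blind forecast that C3-O7 would change before C1-O4 along the path is one that the numbers lean against: they put C1-O4 ahead at the transition state, though not by enough on every measure for a firm call. The forecast that the path would run in two stages does not hold: along the path the bonds change in one stage.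

Finally the height of the climb. The path's own level yields a 63.8 kcal/mol barrier in electronic energy above the minimum at the reactant end of the path at B3LYP-D3(BJ)/def2-SVP in the gas phase. A single-point energy on the same geometries comes out as a 62.4 kcal/mol barrier in electronic energy above the minimum at the reactant end of the path at ωB97M-V/def2-TZVP//B3LYP-D3(BJ)/def2-SVP in the gas phase. As to the number, the blind forecast of 43.0 kcal/mol for the barrier in electronic energy above the minimum at the reactant end of the path at B3LYP-D3(BJ)/def2-SVP in the gas phase lies 20.8 kcal/mol under the calculated value.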